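`C[C:6]([CH:7]=[CH2:8])=[CH2:2].O=C/[CH:9]=[CH:4]/Cl`

What does swapping the methyl group on C6 for a methoxy group do to this ring closure? I start from the drawings. The methyl member is `C[C:6]([CH:7]=[CH2:8])=[CH2:2].O=C/[CH:9]=[CH:4]/Cl>>C[C:6]1=[CH:7][CH2:8][C@H:4](Cl)[C@@H:9](C=O)[CH2:2]1`. The methoxy member is `CO[C:6]([CH:7]=[CH2:8])=[CH2:2].O=C/[CH:9]=[CH:4]/Cl>>CO[C:6]1=[CH:7][CH2:8][C@H:4](Cl)[C@@H:9](C=O)[CH2:2]1`. The dienes are `C=CC(=C)C` and `C=CC(=C)OC`. Both meet one partner, `O=C/[CH:9]=[CH:4]/Cl`, which carries chlorine on C4 and the aldehyde group on C9.

Now I read off the bonds. Two bonds form: C8-C4 and C2-C9. C7-C6 rises to a double bond. C4-C9, C8-C7 and C6-C2 each drop to a single bond. The product carries a six-membered ring.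

Where does the change sit? The group stands on C6. C6 forms no new bond of its own. It is bonded directly to C2, and C2 is one end of a forming bond. C8, the other end of the diene, is reached from C6 through C7. That placing is settled, and I write down what is open. How high is each barrier? What happens at C2-C9, beside the group? What happens at C8-C4, at the other end? Where does the step finish?

I take the barrier now, and I fix the ground for every energy: energies are given in electronic energy at ωB97M-V/def2-TZVP//B3LYP-D3(BJ)/def2-SVP in the gas phase, unless something else is named, and a barrier is counted from the separated molecules. In the calculation, going from the methyl member to the methoxy member raises the barrier in electronic energy above the separated molecules at ωB97M-V/def2-TZVP//B3LYP-D3(BJ)/def2-SVP in the gas phase by 2.5 kcal/mol, from 17.2 kcal/mol to 19.7 kcal/mol. I note that and go to the structures.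

I want to judge each bond by its progress as well as its length, and the bond orders are of Wiberg's kind, in the IAO basis, at B3LYP-D3(BJ)/def2-SVP. The bond beside the group comes up now. How long is it in each optimised structure? C2-C9 at the transition state of the methyl member, 2.49 Å, is longer than that bond at the transition state of the methoxy member, 2.43 Å. I turn to the other end of the diene, and to the overall shape of the bond changes. The two members are about the same in the C8-C4 distance, the mean share of their change in bond order that the two forming bonds have made and the synchronicity, all at the transition state.

Which of the two new bonds has come further in each member? C8-C4 is further along than C2-C9 at the transition state of the methyl member. I put the same question to the other member, and at the transition state of the methoxy member, C8-C4 is further along than C2-C9. Where on the path do these saddle points stand? The transition state is early in both members.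

Where does the step finish? The calculation has an answer for both products: the reaction energy in electronic energy between the separate, relaxed molecules of the two sides at ωB97M-V/def2-TZVP//B3LYP-D3(BJ)/def2-SVP in the gas phase for the methyl member, -47.9 kcal/mol, and that for the methoxy member, -47.7 kcal/mol, are about the same.

I take a second look at the two barriers, with the energies of the geometry method itself: the barrier in electronic energy above the separated molecules at B3LYP-D3(BJ)/def2-SVP in the gas phase for the methoxy member, 12.3 kcal/mol, is higher than that for the methyl member, 9.8 kcal/mol.

Does the barrier go along with the C2-C9 distance here?

In this pair the lower barrier in electronic energy above the separated molecules at ωB97M-V/def2-TZVP//B3LYP-D3(BJ)/def2-SVP in the gas phase goes with the longer C2-C9 distance at the transition state.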